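`CC(C)[C@@H:8]1[C:7](=O)[CH:9]=[C:2]1Cl`

An isopropyl group and a hydrogen sit on C8 of `CC(C)[C@@H:8]1[C:7](=O)[CH:9]=[C:2]1Cl`, a chlorine sits on C2, a hydrogen sits on C9, and C7 carries the carbonyl oxygen. The molecule as drawn is a four-membered carbon ring with one double bond in it. C8 is bonded to both C7 and C2, C9 is bonded to C7, and the drawn double bond joins C9 to C2. C8 is also a stereocentre. Opening the ring means that C7-C8 breaks. C7-C9 then rises to a double bond, and C7 ends as the central carbon of a ketene. C2-C8 rises to a double bond, and C9-C2 drops to a single bond. These changes are common to both paths, and the fork lies in the geometry of the new alkene: the Z-alkene path ends at `CC(C)/C=C(\Cl)C=C=O`, the E-alkene path at `CC(C)/C=C(/Cl)C=C=O`.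

From the structures alone, the two paths should differ in the sense of rotation at C8. An isopropyl group turning outward would end up cis to the chlorine and give the Z-alkene. An isopropyl group turning inward would end up cis to C9 and give the E-alkene. The forecaster pictured that inward turn as a swing through the space of the forming ketene. The forecaster argued that a branched group turning inward would run into the ketene fragment at the transition state, and that a hydrogen turning inward would cost little. The forecaster thought that the chlorine on C2 would act on both paths alike. The forecaster expected that the Z-alkene path would have the lower barrier. The forecaster judged that the gap between the two barriers would be plain to see.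

Unless something else is named, an energy here is an electronic energy at ωB97M-V/def2-TZVP on geometries from B3LYP-D3(BJ)/def2-SVP in the gas phase, and a barrier is counted from the minimum at the reactant end of the path. The blind forecast that the Z-alkene path would have the lower barrier holds: the barrier in electronic energy above the minimum at the reactant end of the path at ωB97M-V/def2-TZVP//B3LYP-D3(BJ)/def2-SVP in the gas phase on the E-alkene path, 29.8 kcal/mol, is higher than that on the Z-alkene path, 26.4 kcal/mol. On the size of the separation, the blind forecast of 5.0 kcal/mol for the gap by which the Z-alkene path would lie below the other, both barriers taken in electronic energy above the minimum at the reactant end of the path at ωB97M-V/def2-TZVP//B3LYP-D3(BJ)/def2-SVP in the gas phase, came out 1.6 kcal/mol too large, which counts as a hit.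

Turning to the geometry of the saddle points, the optimised structures show C7-C8 at 2.11 Å at the Z-alkene transition state and C7-C8 at 2.14 Å at the E-alkene transition state. Along the reaction coordinate, the transition state is central in both paths. Electronic structure is the next question, and the bond orders are of Wiberg's kind, in the IAO basis and the charges are IAO charges, at B3LYP-D3(BJ)/def2-SVP. For C7 and C8, the atoms of the breaking bond, the two paths are about the same in the charge on C7 and the charge on C8, all at the transition state.

With both saddle points described, the comparison of the two routes can be stated: the Z-alkene path is favoured over the E-alkene path, of the paths computed. In numbers, the barrier in electronic energy above the minimum at the reactant end of the path at ωB97M-V/def2-TZVP//B3LYP-D3(BJ)/def2-SVP in the gas phase of the Z-alkene path lies 3.4 kcal/mol below that of the E-alkene path. The two ends of each path offer one further comparison, and there the reaction energy in electronic energy between the minima at the two ends of the path at ωB97M-V/def2-TZVP//B3LYP-D3(BJ)/def2-SVP in the gas phase on the E-alkene path, 0.6 kcal/mol, and that on the Z-alkene path, 0.3 kcal/mol, are about the same. The functional used for the geometries also yields energies of its own, and for the Z-alkene route it gives a 23.3 kcal/mol barrier in electronic energy above the minimum at the reactant end of the path at B3LYP-D3(BJ)/def2-SVP in the gas phase on the Z-alkene path. Beside it stands a 26.9 kcal/mol barrier in electronic energy above the minimum at the reactant end of the path at B3LYP-D3(BJ)/def2-SVP in the gas phase on the E-alkene path.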